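`O=[c:5]1[o:2][c:9](-c2ccc(-c3cccc(F)c3)s2)[n:3][s:1]1`

Which of the bonds C9-O2, S1-C5, C9-N3 and C5-O2 have to be made or broken in `O=[c:5]1[o:2][c:9](-c2ccc(-c3cccc(F)c3)s2)[n:3][s:1]1>>O=[C:5]=[O:2].Fc1cccc(-c2ccc([C:9]#[N+:3][S-:1])s2)c1`? The step drawn here, read from left to right, is a loss of carbon dioxide from a 1,3,4-oxathiazol-2-one to a nitrile sulfide.

Start with the reactant, `O=[c:5]1[o:2][c:9](-c2ccc(-c3cccc(F)c3)s2)[n:3][s:1]1`. What is its ring? It has five atoms, in the order C5, O2, C9, N3, S1, with S1 joined back to C5. C5 carries an exocyclic carbonyl oxygen, which gives it two oxygen neighbours and one sulfur neighbour. C9 carries the one substituent on the ring: a thiophene ring, joined through a carbon next to its own sulfur. The other carbon next to that thiophene sulfur bears a phenyl ring with a fluorine in the meta position. N3 and S1 carry nothing beyond their ring neighbours.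

What has to happen to that ring? C9-O2 breaks, and S1-C5 breaks. These two bonds share no atom, and the drawing shows no bond forming between atoms that were apart. The thiophene and fluorophenyl rings take no part in the bonds that change.

Where do the atoms end up? C5 and O2, with the exocyclic oxygen, leave as `O=[C:5]=[O:2]`, and C5-O2 rises to a double bond. C9, N3 and S1 stay on the thiophene in `Fc1cccc(-c2ccc([C:9]#[N+:3][S-:1])s2)c1`. There C9-N3 is drawn as a triple bond, N3 bears a formal positive charge, and S1, now terminal, bears a formal negative charge.

The geometries come from B3LYP-D3(BJ)/def2-SVP; the barriers, electronic energies in the gas phase, count from the reactant at its lowest located minimum. From B3LYP/def2-SVP to B3LYP-D3(BJ)/def2-SVP this step's barrier goes from 34.1 kcal/mol to 34.0 kcal/mol: by -0.1 kcal/mol. Over 170 steps of the class, computed alike, that change has a median of -0.2 kcal/mol; its middle eight tenths run from -0.4 kcal/mol to -0.1 kcal/mol: this step lies at the upper edge of that span. A small median move, -0.2 kcal/mol: what counts on a next step of this class computed alike is the allowance, 0.2 kcal/mol around the barrier at B3LYP/def2-SVP with the median added: it held in eight of ten or more of these steps. This step's own sum, 33.9 kcal/mol, misses its barrier at B3LYP-D3(BJ)/def2-SVP by 0.1 kcal/mol: within the allowance; with nothing added the two barriers lie 0.1 kcal/mol apart; this step is itself among the 170 steps counted. This step's barrier is better taken from ωB97M-V/def2-TZVP, which on the same geometries gives 42.3 kcal/mol.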